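`C[C:1](C)=[C:5]=O.CC(C)[CH:2]=[C:3]=O>>CC(C)[CH:2]1[C:5](=O)[C:1](C)(C)[C:3]1=O`

`C[C:1](C)=[C:5]=O.O=[C:3]=[CH:2]C(F)(F)F>>C[C:1]1(C)[C:5](=O)[CH:2](C(F)(F)F)[C:3]1=O`

The pair shown is made of two reactions of a single class: from left to right as drawn, a [2+2] cycloaddition of two ketenes to a cyclobutane-1,3-dione each time.

Same in the isopropyl member and the trifluoromethyl member: one ketene on the left-hand side, where C1 carries two methyl groups and a double bond to C5, and C5 carries a double bond to oxygen. The other ketene on the left has C2 doubly bonded to C3, C3 doubly bonded to oxygen, and C2 carrying one hydrogen and one further group. The right-hand side is a single molecule in each member. It has a four-membered ring with two ketone carbonyls. Its ring atoms in order are C1, C3, C2, C5, with the oxygens on C3 and C5. Two new bonds stand on the right that the left-hand side lacks: C1-C3 forms, and so does C5-C2. Gone are the two carbon-carbon double bonds of the ketenes: C1-C5 drops to a single bond, and C2-C3 drops to a single bond. Worth keeping for later: the one change between the members is the group on C2, an isopropyl group in the isopropyl member and a trifluoromethyl group in the trifluoromethyl member. On the left that group sits directly on C2, an atom whose bonds change. On the right it sits on the same atom, now a ring carbon between C3 and C5.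

Both reaction energies are defined alike: the difference between the separate, relaxed molecules of the two sides, with the left-hand side subtracted; lower means further towards the negative; at 1.0 kcal/mol or less apart, two reaction energies are too close to call; reactants and products keep their gas-phase structures, and the solvent model is applied to these in a single-point calculation; what is compared throughout is the electronic reaction energy at B3LYP-D3(BJ)/def2-SVP.

In the gas phase the isopropyl member shows a reaction energy of -33.0 kcal/mol, the trifluoromethyl member one of -29.9 kcal/mol: a difference of 3.1 kcal/mol, and the isopropyl member lies lower.

The reaction energies in a conductor-like polarizable continuum model of toluene are -34.2 kcal/mol (the isopropyl member) and -31.1 kcal/mol (the trifluoromethyl member); the two differ by 3.1 kcal/mol, with the isopropyl member the lower.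

On paper, the trifluoromethyl member's reaction forwards and the isopropyl member's backwards add up to an exchange, whose energy is the trifluoromethyl member's reaction energy less the isopropyl member's.

As the medium changes, the isopropyl member's reaction energy shifts by -1.2 kcal/mol, the trifluoromethyl member's by -1.2 kcal/mol; the difference is +3.1 kcal/mol both times: unchanged to the tenth.

The count for this class covers 31 pairs built from 32 reactions: one reaction energy shifts by 1.3 kcal/mol and a pair's difference by 0.1 kcal/mol (median sizes); in eight pairs out of ten the difference changes by 0.2 kcal/mol at most; a lower member can be named in the gas phase in 25 pairs: in the conductor-like model of toluene the same member is lower in 24, the other in none, and the call is too close in 1; this pair is part of that count.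

If the pair is a new one of this class, take the difference in the conductor-like model of toluene to be its value in the gas phase: within 0.2 kcal/mol of that value eight times out of ten; the lower member stays the lower in 24 of 25 pairs that can be ranked; for a single reaction energy the median shift is 1.3 kcal/mol, two times the difference's 0.1 kcal/mol or more; agreement between the two settings is counted; the accuracy of the continuum model is a separate matter.

The rule holds exactly here: the difference is the same to the tenth at both settings; the isopropyl member stays the lower member, in the gas phase and in the conductor-like model of toluene.

How often such an estimate holds was counted on some computed cases of the class; for further cases it may hold less often.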